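What does the barrier of this step come to in two kinds of calculation, does the step go with its class, and what do I allow for on a next step of that class?

Start from the groups drawn around the reacting atoms, in this reaction: `[H]/[N:2]=[C:4](\C)C(C)(C)[C:6](C)([OH:7])[CH3:1]>>CC(C)([C:4](C)([NH2:2])[CH3:1])[C:6](C)=[O:7]`. By its class are meant the steps of two public data sets, computed anew, that share its pattern of bonds formed, broken and changed in order between the same elements.

On the left, C4 carries a methyl group and is doubly bonded to N2, and N2 carries one hydrogen: that end of the molecule is an imine. Next to C4 stands an unlabelled carbon with two methyl groups of its own and no hydrogen. That carbon links C4 to C6, and the two functional ends are joined through this one atom. At the other end, C6 carries two methyl groups, one of them labelled C1, and the hydroxyl oxygen O7, which in turn carries H7. C6 bears no hydrogen, and this end is a tertiary alcohol. The molecule holds no ring, and neither does the product. Neither side carries a formal charge. The two sides hold the same atoms: one molecule rearranges.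

Now the bonds. Two bonds form and two break. The methyl carbon C1 leaves C6: C6-C1 breaks and C1-C4 forms. The hydroxyl hydrogen H7 leaves O7: O7-H7 breaks and N2-H7 forms. C6-O7 rises to a double bond, and C4-N2 drops to a single bond. At the saddle point the reacting atoms form a ring of six atoms, running C1, C4, N2, H7, O7, C6. The product is a ketone at one end and a primary amine at the other: C6 now bears one methyl group and the carbonyl oxygen O7, and C4 bears two methyl groups and the amino nitrogen N2 with its two hydrogens.

Electronic energies in the gas phase, barriers from the minimum at the reactant end of the path; both levels on geometries from B3LYP-D3(BJ)/def2-SVP. From B3LYP/def2-SVP to B3LYP-D3(BJ)/def2-SVP this step's barrier goes from 56.3 kcal/mol to 55.0 kcal/mol: by -1.3 kcal/mol. Of its class 31 steps are computed alike: for them that move has a median of -0.7 kcal/mol, and eight of ten lie between -1.4 kcal/mol and +0.1 kcal/mol: this step lies inside that span. In eight of ten or more of these steps the class's median, added to the barrier at B3LYP/def2-SVP, gave the barrier at B3LYP-D3(BJ)/def2-SVP to within 0.8 kcal/mol: on a next step of the class computed alike allow for that much. For this step the sum is 55.6 kcal/mol and the barrier at B3LYP-D3(BJ)/def2-SVP 55.0 kcal/mol: 0.6 kcal/mol apart, within the allowance; without the median added the miss is 1.3 kcal/mol; this step is itself among the 31 steps counted.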